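`C=[C:3]=[N+:1]=[C-:9][NH:2][C:6](=O)O`

Student: In this rearrangement, how does the carboxyl group get from the nitrogen to the carbon, and what does that trip cost?

Tutor: Begin with the bonds. One bond has to be made, C6-C3, and one has to be broken, C6-N2. Here is the whole change with its labels: `C=[C:3]=[N+:1]=[C-:9][NH:2][C:6](=O)O>>C=[C:3]([N:1]=[C:9]=[NH:2])[C:6](=O)O`. In the reactant `C=[C:3]=[N+:1]=[C-:9][NH:2][C:6](=O)O` the carboxyl carbon C6 hangs on the nitrogen N2, which also carries a hydrogen. N2 is bonded to C9, drawn with a negative formal charge; C9 is bonded to N1, drawn with a positive formal charge; and N1 is bonded to C3, which carries the terminal methylene group. In the product `C=[C:3]([N:1]=[C:9]=[NH:2])[C:6](=O)O` the carboxyl group stands on C3, while the chain from C3 through N1 and C9 to N2 is still there, now drawn without formal charges.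

Trace that chain once again: C6, N2, C9, N1, C3. When C6 reaches over to C3, the reacting atoms form a ring of five atoms at the transition state. The carboxyl group therefore travels from one end of a four-atom chain to the other end.

That leaves several things open, and the drawing answers none of them. Does C6 let go of N2 and only then bind to C3, or do the two events share one motion? Where along the way does the highest point lie? How high is it?

Two conventions come before any number. On bonding, by bond order is meant the Wiberg bond order in the IAO basis, by charge the IAO charge. On energy, energies are given in electronic energy at B3LYP-D3(BJ)/def2-SVP in the gas phase, unless something else is named, and a barrier is counted from the minimum at the reactant end of the path.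

Now walk along the path from the reactant end, and keep your eye on C6 and its two partners, N2 and C3. For a place near the beginning, the calculation finds that at 25% of the stretch of the path in which the bonds change the electronic energy at B3LYP-D3(BJ)/def2-SVP in the gas phase is 22.0 kcal/mol above the minimum at the reactant end of the path, with C6-C3 at 2.70 Å (bond order 0.01), C6-N2 at 1.45 Å (0.93). Note the two distances and the two bond orders for yourself.

Next comes the question of sequence. According to the computed bond orders, along the path C6-C3 and C6-N2 change together. You can also ask for the place where each bond is midway in its change: C6-C3 is half changed at 65% of the stretch of the path in which the bonds change, and C6-N2 is half changed at 67% of that stretch.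

And where is the top? In the computed profile, the transition state lies at 64% of that stretch.

How high is it? The migration has a barrier in electronic energy above the minimum at the reactant end of the path at B3LYP-D3(BJ)/def2-SVP in the gas phase that comes to 51.4 kcal/mol. Single-point energies on the same geometries yield a barrier in electronic energy above the minimum at the reactant end of the path at ωB97M-V/def2-TZVP//B3LYP-D3(BJ)/def2-SVP in the gas phase that comes to 50.3 kcal/mol.

Finally, look at the product end and ask again where C6 stands with respect to N2 and C3. There, at 99% of the stretch of the path in which the bonds change the electronic energy at B3LYP-D3(BJ)/def2-SVP in the gas phase is 6.8 kcal/mol above the minimum at the reactant end of the path, with C6-C3 at 1.59 Å (bond order 0.90), C6-N2 at 2.32 Å (0.04).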